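I look at what is drawn. The dipole is the nitrile oxide `CC(C)[C:1]#[N+:4][O-:3]`, with an isopropyl group on C1 and O3 at the other end. In the methyl member the partner is `C/[CH:9]=[CH:5]/C`, and in the methoxy member it is `C/[CH:9]=[CH:5]/OC`. Both partners are drawn trans. C9 carries a methyl group in both. C5 carries the group that varies, methyl or methoxy.

I fix the bonds. C1-C9 forms. O3-C5 forms. C9-C5 drops to a single bond. C1-N4 drops to a double bond. The product ring holds five atoms: C1, N4, O3, C5 and C9. So the varied group stands directly on an atom that takes a new bond. Everything else in the two reactions is the same.

The forecaster reasoned that the filled pi orbital of the alkene and the empty pi-type orbital of the dipole would govern the reaction. The forecaster thought that a methoxy group on the alkene carbon would raise that filled orbital strongly through lone-pair donation. A methyl group would raise it only weakly. That should narrow the orbital gap and bring the barrier down. The forecaster expected the methoxy member to have the lower barrier and guessed a figure for the gap.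

What follows is electronic energy at ωB97M-V/def2-TZVP on geometries from B3LYP-D3(BJ)/def2-SVP in the gas phase wherever nothing else is named, with each barrier counted from the separated molecules. The blind forecast that the methoxy member would have the lower barrier holds: the barrier in electronic energy above the separated molecules at ωB97M-V/def2-TZVP//B3LYP-D3(BJ)/def2-SVP in the gas phase for the methyl member, 14.6 kcal/mol, is higher than that for the methoxy member, 13.0 kcal/mol. On the size of the gap, the blind forecast of 2.5 kcal/mol for the gap by which the methoxy member would lie below the other, both barriers taken in electronic energy above the separated molecules at ωB97M-V/def2-TZVP//B3LYP-D3(BJ)/def2-SVP in the gas phase, came out 0.9 kcal/mol too large, which counts as a hit. Moving from methyl to methoxy on C5, the barrier in electronic energy above the separated molecules at ωB97M-V/def2-TZVP//B3LYP-D3(BJ)/def2-SVP in the gas phase of the methoxy member lies 1.6 kcal/mol below that of the methyl member.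

Now I open each transition state. The reacting atoms form a ring of five atoms in both. I need a measure of how far each bond has come. Bond orders are Wiberg bond orders in the IAO basis, at B3LYP-D3(BJ)/def2-SVP. The transition state is early in both members.

The group stands on C5. The bond to ask about next is O3-C5. The share of its change in bond order that O3-C5 has made at the transition state of the methoxy member, 17%, is smaller than that at the transition state of the methyl member, 23%.

Now the other forming bond, C1-C9. The two members are about the same in the mean share of their change in bond order that the two forming bonds have made and the share of its change in bond order that C1-C9 has made, all at the transition state.

How evenly do the two new bonds change? The synchronicity at the transition state of the methoxy member, 0.73, is smaller than that at the transition state of the methyl member, 0.86.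

And where does each reaction end? The reaction energy in electronic energy between the separate, relaxed molecules of the two sides at ωB97M-V/def2-TZVP//B3LYP-D3(BJ)/def2-SVP in the gas phase for the methyl member, -49.5 kcal/mol, is higher than that for the methoxy member, -53.6 kcal/mol.

One check remains: how far the barrier gap hangs on the method. The barrier in electronic energy above the separated molecules at B3LYP-D3(BJ)/def2-SVP in the gas phase for the methoxy member, 8.0 kcal/mol, is lower than that for the methyl member, 10.0 kcal/mol.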